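How far does the barrier of this step depend on the kind of calculation, and what do I allow for on a next step of its kind?

Start with the groups in the drawing: `[CH:9]#[N+:7][CH2-:3].CO[C:6]#[C:4]C>>CO[C:6]1=[C:4](C)[CH2:3][N:7]=[CH:9]1`. As drawn, from left to right, this step is a 1,3-dipolar cycloaddition of a nitrile ylide to an alkyne. In the ylide, C9 carries one hydrogen and a triple bond to N7, which bears the formal positive charge; N7 is also bonded to C3, a methylene end with the formal negative charge. In the alkyne, C6 bears a methoxy group and C4 a methyl group, at the two ends of the triple bond C6-C4. Two bonds form: C9-C6 joins the hydrogen-bearing end of the ylide to the methoxy carbon, and C3-C4 joins its methylene end to the methyl carbon. The product has a new five-membered ring with no formal charges, and C6-C4 and C9-N7 are drawn double in it.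

The geometries come from B3LYP-D3(BJ)/def2-SVP; the barriers, electronic energies in the gas phase, count from the complex of the two partners. This step's barrier is 15.7 kcal/mol at B3LYP/def2-SVP and 14.0 kcal/mol at B3LYP-D3(BJ)/def2-SVP: it moves by -1.7 kcal/mol. Of its class 42 steps are computed alike: for them that move has a median of -1.7 kcal/mol, and eight of ten lie between -2.8 kcal/mol and -0.5 kcal/mol: this step lies inside that span. What carries over to a next step computed alike is the barrier at B3LYP/def2-SVP plus the class's median, with an allowance of 1.2 kcal/mol, as an estimate of the barrier at B3LYP-D3(BJ)/def2-SVP: it held in eight of ten or more of these steps. On this step itself the barrier at B3LYP/def2-SVP lies 1.7 kcal/mol from the one at B3LYP-D3(BJ)/def2-SVP; the median added brings it to 14.0 kcal/mol, 0.0 kcal/mol away: within the allowance. This step is one of the 42 steps counted.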